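How high is the barrier of this step, when one saddle point can carry so many numbers?

Start with the two molecules in `Br[C:7]([CH:3]=[CH2:2])=[CH2:1].FC(F)(F)c1cccc([CH:8]=[O:6])c1>>FC(F)(F)c1cccc([C@@H:8]2[CH2:1][C:7](Br)=[CH:3][CH2:2][O:6]2)c1`. Bromine sits on C7, which is bonded to C1 and C3. The aldehyde carbon C8 carries a benzene ring with a trifluoromethyl group, and O6 is its carbonyl oxygen. As drawn, from left to right, this step is a hetero-Diels-Alder reaction of a diene with a heterodienophile. C1-C8 forms and C2-O6 forms, and these two new bonds close a ring of six atoms. C8-O6, C1-C7 and C2-C3 drop to single bonds, and C7-C3 rises to a double bond.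

From the structures one would expect a carbonyl to be a poor two-atom partner for an unactivated diene. The forecaster reasoned that the carbonyl pi bond was strong and polar and that the orbital match was mediocre. The trifluoromethyl group should help somewhat, and the bromine should change little. The forecaster guessed its barrier from these points for the uncatalysed step. Two pi bonds becoming two sigma bonds should release energy. The forecaster reasoned that the release would be smaller than in an all-carbon cycloaddition because the carbonyl pi bond was strong and the aryl conjugation would be lost.

One convention comes in here: unless something else is named, an energy here is an electronic energy at ωB97M-V/def2-TZVP on geometries from B3LYP-D3(BJ)/def2-SVP in the gas phase and a barrier is counted from the separated molecules. The transition state computed for this step is the exo one. The climb comes out as a 25.4 kcal/mol barrier above the separated molecules, in electronic energy at ωB97M-V/def2-TZVP//B3LYP-D3(BJ)/def2-SVP in the gas phase. The blind forecast of 27.0 kcal/mol for the barrier in electronic energy above the separated molecules at ωB97M-V/def2-TZVP//B3LYP-D3(BJ)/def2-SVP in the gas phase was 1.6 kcal/mol too high, which counts as a hit.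

Now walk through the kinds of energy. The next kind brings a 27.1 kcal/mol barrier above the separated molecules, in electronic energy with zero-point energy at ωB97M-V/def2-TZVP//B3LYP-D3(BJ)/def2-SVP in the gas phase. After that comes a 26.4 kcal/mol barrier above the separated molecules, in enthalpy at ωB97M-V/def2-TZVP//B3LYP-D3(BJ)/def2-SVP in the gas phase. Then we reach a 40.4 kcal/mol barrier above the separated molecules, in free energy (harmonic, 1 atm) at ωB97M-V/def2-TZVP//B3LYP-D3(BJ)/def2-SVP in the gas phase. The treatment of low modes after Grimme gives each vibration an entropy between that of a harmonic oscillator and that of a free rotor, closer to the rotor the softer the vibration, and it keeps zero-point energy and enthalpy harmonic. With that treatment the calculation reaches a 41.7 kcal/mol barrier above the separated molecules, in free energy (low modes after Grimme, 1 atm) at ωB97M-V/def2-TZVP//B3LYP-D3(BJ)/def2-SVP in the gas phase. For the other standard state, the two counterparts are a 38.5 kcal/mol barrier above the separated molecules, in free energy (harmonic, 1 M) at ωB97M-V/def2-TZVP//B3LYP-D3(BJ)/def2-SVP in the gas phase and a 39.8 kcal/mol barrier above the separated molecules, in free energy (low modes after Grimme, 1 M) at ωB97M-V/def2-TZVP//B3LYP-D3(BJ)/def2-SVP in the gas phase.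

Next, keep the geometries and change the method. With the saddle point and the minima on both sides kept as optimised at B3LYP-D3(BJ)/def2-SVP, the barrier in electronic energy above the separated molecules in the gas phase comes to 20.1 kcal/mol at B3LYP-D3(BJ)/def2-SVP, 25.2 kcal/mol at M06-2X/def2-TZVP, 18.1 kcal/mol at PBE0-D3(BJ)/def2-SVP, 20.1 kcal/mol at PBE0-D3(BJ)/def2-TZVP and 25.4 kcal/mol at ωB97M-V/def2-TZVP. Set against the geometry's own level, in electronic energy in the gas phase, the change from B3LYP-D3(BJ)/def2-SVP to M06-2X/def2-TZVP//B3LYP-D3(BJ)/def2-SVP raises the barrier, counted from the separated molecules, by 5.1 kcal/mol. Next to that, in electronic energy in the gas phase, the change from B3LYP-D3(BJ)/def2-SVP to PBE0-D3(BJ)/def2-SVP//B3LYP-D3(BJ)/def2-SVP lowers the barrier, counted from the separated molecules, by 2.0 kcal/mol. The last comparison of this kind is plain too: in electronic energy in the gas phase, the change from B3LYP-D3(BJ)/def2-SVP to PBE0-D3(BJ)/def2-TZVP//B3LYP-D3(BJ)/def2-SVP moves the barrier, counted from the separated molecules, by 0.0 kcal/mol: the two values count as about the same.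

The medium comes last. At B3LYP-D3(BJ)/def2-SVP, in electronic energy, a conductor-like polarizable continuum model of acetonitrile in place of the gas phase raises the barrier, counted from the separated molecules, by 1.1 kcal/mol. Staying with that solvent, at B3LYP-D3(BJ)/def2-SVP, in electronic energy, the SMD (solvation model based on density) continuum model of acetonitrile in place of the gas phase moves the barrier, counted from the separated molecules, by 0.3 kcal/mol: the two values count as about the same. Turning to the other solvent, at B3LYP-D3(BJ)/def2-SVP, in electronic energy, a conductor-like polarizable continuum model of toluene in place of the gas phase moves the barrier, counted from the separated molecules, by 0.6 kcal/mol: the two values count as about the same, and at B3LYP-D3(BJ)/def2-SVP, in electronic energy, the SMD (solvation model based on density) continuum model of toluene in place of the gas phase moves the barrier, counted from the separated molecules, by 0.4 kcal/mol: the two values count as about the same.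

Where does the step lead? The step has a reaction energy that comes to -26.2 kcal/mol between the separate, relaxed molecules of the two sides, in electronic energy at ωB97M-V/def2-TZVP//B3LYP-D3(BJ)/def2-SVP in the gas phase. The blind forecast of -17.0 kcal/mol for the reaction energy in electronic energy between the separate, relaxed molecules of the two sides at ωB97M-V/def2-TZVP//B3LYP-D3(BJ)/def2-SVP in the gas phase was 9.2 kcal/mol too high. The path shows a reaction energy that comes to -22.0 kcal/mol between the minima at the two ends of the path, in electronic energy at ωB97M-V/def2-TZVP//B3LYP-D3(BJ)/def2-SVP in the gas phase. The geometry's own level shows a reaction energy that comes to -17.8 kcal/mol between the minima at the two ends of the path, in electronic energy at B3LYP-D3(BJ)/def2-SVP in the gas phase.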